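As drawn, `N[C:6](=[O:5])[CH:1]=[C:7](O)O` carries an amide carbonyl, C6 with O5, joined through C1 to C7, and C7 bears two hydroxy groups. The amino group sits on C6. In the ring closure `N[C:6](=[O:5])[CH:1]=[C:7](O)O>>N[C:6]1=[CH:1][C:7](O)(O)[O:5]1` the C7-O5 bond forms, C7-C1 drops to a single bond, C6-C1 rises to a double bond, and C6-O5 drops to a single bond. The reacting atoms form a ring of four atoms at the transition state. The second case, `N[C:6](=[O:5])[C:1](O)=[C:7](O)O>>N[C:6]1=[C:1](O)[C:7](O)(O)[O:5]1`, is the same closure with one alteration: the hydrogen on C1 is replaced by a hydroxy group. C1 takes part in neither end of the new bond. It is the ring atom between C6 and C7, and both of its ring bonds change order.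

What does a hydroxy group at this position do to the height of the barrier? Does it alter the geometry of the closing bond, the charges on the two atoms being joined, or the energy of the four-membered product?

On the energies, what follows is electronic energy at ωB97M-V/def2-TZVP on geometries from B3LYP-D3(BJ)/def2-SVP in the gas phase wherever nothing else is named, with each barrier counted from the minimum at the reactant end of the path. For the barrier, the computed result is that from the hydrogen member to the hydroxy member the barrier in electronic energy above the minimum at the reactant end of the path at ωB97M-V/def2-TZVP//B3LYP-D3(BJ)/def2-SVP in the gas phase goes up by 2.3 kcal/mol, from 52.4 kcal/mol to 54.7 kcal/mol.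

The varied group stands next to C7. The atom to ask about next is therefore the carbon end of the new bond. For what follows, the bond orders are of Wiberg's kind, in the IAO basis and the charges are IAO charges, at B3LYP-D3(BJ)/def2-SVP. At that carbon, the charge on C7 at the transition state of the hydroxy member, 0.55 e, is more negative than that at the transition state of the hydrogen member, 0.58 e. For the closing bond itself and its oxygen end, the two members are about the same in the C7-O5 distance and the charge on O5, all at the transition state. As to where the saddle point lies along the path, the transition state is central in both members.

There remains the question of where the step ends. In the calculation, the reaction energy in electronic energy between the minima at the two ends of the path at ωB97M-V/def2-TZVP//B3LYP-D3(BJ)/def2-SVP in the gas phase for the hydrogen member, 46.6 kcal/mol, and that for the hydroxy member, 47.2 kcal/mol, are about the same.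

Each barrier is also available on the geometry's own footing. The hydrogen member has a 57.6 kcal/mol barrier in electronic energy above the minimum at the reactant end of the path at B3LYP-D3(BJ)/def2-SVP in the gas phase for the hydrogen member. The hydroxy member has a 59.3 kcal/mol barrier in electronic energy above the minimum at the reactant end of the path at B3LYP-D3(BJ)/def2-SVP in the gas phase for the hydroxy member.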